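`COC[C@H:9]1[O:5][O:1][O:4][C@@H:3]1C`

Two bonds have to break, C3-C9 and O1-O5, and no new pair of atoms gets joined: `COC[C@H:9]1[O:5][O:1][O:4][C@@H:3]1C>>C/[CH:3]=[O+:4]/[O-:1].COC[CH:9]=[O:5]`. The step drawn here, read from left to right, is a cycloreversion of a primary ozonide to a carbonyl oxide and a carbonyl compound. The reactant `COC[C@H:9]1[O:5][O:1][O:4][C@@H:3]1C` is a five-membered ring with three oxygens in a row, O5, O1 and O4, closed by the two carbons C9 and C3. C9 carries one hydrogen and a methoxymethyl group; C3 carries one hydrogen and a methyl group. Cutting the ring at the two breaking bonds leaves two fragments. The C3 fragment is the carbonyl oxide `C/[CH:3]=[O+:4]/[O-:1]`. C3-O4 rises to a double bond, O4 bears the formal positive charge, and O1, now terminal, bears the formal negative charge. The C9 fragment is the carbonyl compound `COC[CH:9]=[O:5]`. O5-C9 rises to a double bond, and C9 is now an aldehyde carbon. Barriers from the reactant at its lowest located minimum, in electronic energy, in the gas phase, on geometries optimised at B3LYP-D3(BJ)/def2-SVP. This step's barrier is 15.8 kcal/mol at B3LYP-D3(BJ)/def2-SVP and 16.6 kcal/mol at B3LYP-D3(BJ)/def2-TZVP: it moves by +0.8 kcal/mol. Eight of ten of the 31 steps of its class computed alike show a move between -0.2 kcal/mol and +1.3 kcal/mol, with a median of +0.5 kcal/mol: this step lies inside that span. A small median move, +0.5 kcal/mol: the allowance is what to mind; for a next step of this class computed alike, add the class's median to its barrier at B3LYP-D3(BJ)/def2-SVP and allow 0.8 kcal/mol either way for the barrier at B3LYP-D3(BJ)/def2-TZVP: the sum lay that near in eight of ten or more of the steps counted. Left as it stands, this step's 15.8 kcal/mol at B3LYP-D3(BJ)/def2-SVP lies 0.8 kcal/mol from its barrier at B3LYP-D3(BJ)/def2-TZVP; the sum with the median, 16.3 kcal/mol, is 0.3 kcal/mol off, within the allowance. This step is one of the 31 steps counted.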